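`COC/[CH:3]=[CH:9]/[CH:2]=[CH2:6].N#C[C:7]#[C:5]C#N>>COC[C@H:3]1[CH:9]=[CH:2][CH2:6][C:7](C#N)=[C:5]1C#N`

`C/[CH:3]=[CH:9]/[CH:2]=[CH2:6].N#C[C:7]#[C:5]C#N>>C[C@H:3]1[CH:9]=[CH:2][CH2:6][C:7](C#N)=[C:5]1C#N`

One class holds both reactions shown: taken from left to right as drawn, either one is a Diels-Alder reaction with an alkyne as the dienophile.

One group differs between the two reactions: a methoxymethyl group in the methoxymethyl member, a methyl group in the methyl member. On the left of each reaction stand two separate molecules. One is a diene with double bonds at C9-C3 and C6-C2, linked through C2-C9. The other is an alkyne with its triple bond at C7-C5 and a cyano group on each of those two carbons. On the right stands one molecule, a six-membered ring made of C3, C9, C2, C6, C7 and C5. The changes are the same in both members. Two bonds form: C6-C7 and C3-C5. C2-C9 rises to a double bond. C6-C2 drops to a single bond, and C9-C3 drops to a single bond. C7-C5, a triple bond on the left, is a double bond on the right. The varied group sits directly on C3, an atom whose bonds change. On the left, C3 is an end of the diene; on the right, it is a ring carbon bonded to C9 and C5. In the methoxymethyl member, a methylene carbon on C3 carries the oxygen, which ends in a methyl group.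

Neither the kind of energy nor the medium changes: each number is an electronic reaction energy in the gas phase; two reaction energies within 1.0 kcal/mol of each other are too close to call; otherwise the more negative one is named as the lower; both reaction energies are defined alike: the difference between the separate, relaxed molecules of the two sides, with the left-hand side subtracted; the four numbers rest on the structures optimised at B3LYP-D3(BJ)/def2-SVP.

At B3LYP/def2-SVP the methoxymethyl member shows a reaction energy of -57.2 kcal/mol, the methyl member one of -56.1 kcal/mol; the methoxymethyl member's reaction energy is the lower of the two, by 1.1 kcal/mol.

The reaction energies at B3LYP-D3(BJ)/def2-SVP are -66.5 kcal/mol (the methoxymethyl member) and -65.2 kcal/mol (the methyl member); the two differ by 1.3 kcal/mol, with the methoxymethyl member the lower.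

Subtracting the methoxymethyl member's reaction energy from the methyl member's gives the energy of a formal exchange: the methyl member's reaction forwards, the methoxymethyl member's backwards.

The step from B3LYP/def2-SVP to B3LYP-D3(BJ)/def2-SVP changes the reaction energy of the methoxymethyl member by -9.3 kcal/mol and that of the methyl member by -9.1 kcal/mol; that takes the difference from +1.1 kcal/mol to +1.3 kcal/mol: a change of 0.2 kcal/mol.

For 67 pairs from 89 reactions of the class, a pair's difference changes by a median of 0.2 kcal/mol, against 8.3 kcal/mol for a reaction energy alone, both as sizes; in eight pairs out of ten the change is 0.6 kcal/mol or less; a lower member can be named at B3LYP/def2-SVP in 51 pairs: at B3LYP-D3(BJ)/def2-SVP the same member is lower in 49, the other in none, and the call is too close in 2; this pair is part of that count.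

Given a further pair from this class, the difference at B3LYP/def2-SVP is kept as the estimate at B3LYP-D3(BJ)/def2-SVP, with 0.6 kcal/mol either way covering eight cases out of ten; the ranking is kept in 49 of 51 ranked pairs; the 0.2 kcal/mol of a difference compares with 8.3 kcal/mol for a reaction energy on its own: at least double; what is measured is the change of level, not the error of either level.

This pair's own difference changes by 0.2 kcal/mol between the two settings, within the rule's 0.6 kcal/mol; the methoxymethyl member stays the lower member, at B3LYP/def2-SVP and at B3LYP-D3(BJ)/def2-SVP.

How often such an estimate holds was counted on some computed cases of the class; for further cases it may hold less often.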